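`C[S@+:9]([CH2:6][CH:7]=[CH2:3])[CH-:1]c1ccco1`

Take the two bonds at stake, C3-C1, which has to be made, and C6-S9, which has to be broken, in the reaction as drawn: `C[S@+:9]([CH2:6][CH:7]=[CH2:3])[CH-:1]c1ccco1>>C[S:9][C@@H:1](c1ccco1)[CH2:3][CH:7]=[CH2:6]`. The step drawn here, read from left to right, is a [2,3]-sigmatropic rearrangement of an allylic sulfonium or ammonium ylide. What do you have on the left? You have a molecule with two formal charges and no net charge. S9 is the positive centre, and it carries three carbon groups: a methyl group, an allyl group bound through C6, and C1. C1 is the negative centre, a carbon with one hydrogen and a furan ring on it. The furan is a five-membered ring with one oxygen. It is attached through the carbon next to that oxygen. In the allyl group, C3 and C7 share the double bond. What do you have on the right? You have a sulfide with no formal charges, and S9 now has two carbon partners, the methyl group and C1. Where are the changes? C3-C1 forms and C6-S9 is lost. C3-C7 drops to a single bond, and C7-C6 rises to a double bond. What sits at C1 in the product? You find S9, C3, the furan ring and one hydrogen, and C1 is drawn as a stereocentre. Each reaction energy is taken between the reactant and the product, each at its lowest located minimum; the energies are electronic, in the gas phase; the two levels differ in how the energy is computed, not in the structures: the geometries are those of B3LYP-D3(BJ)/def2-SVP. At B3LYP-D3(BJ)/def2-SVP this step's reaction energy is -45.2 kcal/mol; at B3LYP-D3(BJ)/def2-TZVP it is -39.4 kcal/mol, a shift of +5.8 kcal/mol. Within the class, over 43 counted steps, the median shift is +5.6 kcal/mol, with eight of ten between +1.6 kcal/mol and +6.2 kcal/mol; this step, one of those counted, lies inside that span. On a further step of the class, add 5.6 kcal/mol to its reaction energy at B3LYP-D3(BJ)/def2-SVP to estimate the one at B3LYP-D3(BJ)/def2-TZVP; 4.0 kcal/mol is the margin, that span's farthest reach from its median; that margin is on the change of level alone. Worked on this step, -45.2 kcal/mol plus 5.6 kcal/mol makes -39.6 kcal/mol; the value computed at B3LYP-D3(BJ)/def2-TZVP is -39.4 kcal/mol, a gap of 0.2 kcal/mol, inside the margin.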